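What could a forecaster know here, and what not? The forecaster saw the drawn structures, the bonds that change, the level and the medium; it saw no energy, no length and no bond order from the calculation.

The reaction as drawn is `COB(OC)[C@H]1[C@H](C)[C@@H:8]2[N:5]=[N:6][C@@:9]1(C)[N:4]=[N:1]2>>COB(OC)[C@H]1[C@H](C)[CH:8]=[N:5][N:6]=[C:9]1C.[N:1]#[N:4]`. As drawn, from left to right, this step is a retro-Diels-Alder loss of dinitrogen from the bicyclic adduct of an azine and an alkene.

Begin with what the drawing settles. The reactant is a bicycle built on a six-membered ring. That ring runs through C8, N5, N6 and C9 and through two further carbons, one bearing a methyl group and the other a dimethoxyboryl group. N5 and N6 are joined by a double bond. A second doubly bonded nitrogen pair, N1 and N4, bridges C8 and C9. C9 carries a methyl group and C8 a hydrogen. Two bonds break, C9-N4 and N1-C8, so N1 and N4 leave as dinitrogen. In the drawn products C9-N6 and C8-N5 each rise to a double bond, N5-N6 drops to a single bond, and N4-N1 rises to a triple bond.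

The drawing leaves three questions open. How high is the barrier? How long are the two breaking bonds at the transition state? Where on the path does that transition state sit?

The forecaster reasoned that forming a dinitrogen triple bond and a conjugated azine ring would release a great deal of energy. It expected the developing conjugation to stabilise the transition state and to make the passage easy. It reasoned that so strong a driving force should place the transition state early, with the breaking bonds stretched only moderately. The forecaster argued that the methyl group on C9 would weaken C9-N4 and would stabilise any radical or cationic character on that carbon. It expected C9-N4 to stretch beyond N1-C8 at the transition state.

Each of these claims needs its own test, and energies come first, with their convention: energies are given in enthalpy at ωB97M-V/def2-TZVP//B3LYP-D3(BJ)/def2-SVP in the gas phase, unless something else is named, and a barrier is counted from the minimum at the reactant end of the path.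

How high is the climb, then? The calculation gives an 11.7 kcal/mol barrier in enthalpy above the minimum at the reactant end of the path at ωB97M-V/def2-TZVP//B3LYP-D3(BJ)/def2-SVP in the gas phase. The blind forecast of 16.0 kcal/mol for the barrier in enthalpy above the minimum at the reactant end of the path at ωB97M-V/def2-TZVP//B3LYP-D3(BJ)/def2-SVP in the gas phase came out 4.3 kcal/mol too high.

What waits at the far end of the path? Here the computed profile has a reaction energy in enthalpy between the minima at the two ends of the path at ωB97M-V/def2-TZVP//B3LYP-D3(BJ)/def2-SVP in the gas phase that comes to -40.0 kcal/mol.

An energy says nothing yet about the shape of the saddle point, so the bonds have to be examined one at a time. What happens to the bond from C9 to N4? The optimised structures have C9-N4 measuring 1.48 Å at the reactant end of the path and C9-N4 measuring 1.84 Å at the transition state. The forecast of 2.12 Å for C9-N4 came out 0.28 Å too long.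

The same question goes to the other breaking bond, the one from C8 to N1. Its two values are N1-C8 measuring 1.47 Å at the reactant end of the path and N1-C8 measuring 1.80 Å at the transition state. The forecast of 2.04 Å for N1-C8 came out 0.24 Å too long.

Lengths alone leave open how much of each bond survives at the saddle point, and for that a measure of bonding is needed: charges are IAO charges and bond orders are Wiberg bond orders in the IAO basis, at B3LYP-D3(BJ)/def2-SVP. The two breaking bonds come to a bond order of 0.53 for C9-N4 at the transition state and a bond order of 0.57 for N1-C8.

What of the bonds that shift their order? The departing nitrogen pair has a bond order of 2.35 for N4-N1. Inside the ring the calculation has a bond order of 1.27 for C9-N6, a bond order of 1.28 for C8-N5 and a bond order of 1.53 for N5-N6.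

Do the two breaking bonds move as one, or does one of them go alone? The path runs in one stage, and along the path C9-N4 and N1-C8 change together. At the transition state, C9-N4 and N1-C8 are about equally far along.

One question remains, and it needs a measure of distance along the path. C9-N4 has covered 45% of the way to its product bond order at the transition state, and N1-C8 has covered 42% of the way to its product bond order. The two breaking bonds have made 43% of their change in bond order on average. On the position of the transition state, the blind forecast that the transition state would be early does not hold: this is a central transition state.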